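`CC[N+:7](=[CH2:4])[O-:2].C[C:6]([N+](=O)[O-])=[CH2:9]`

The ring of atoms in which the bonds change takes C4, N7 and O2 from one molecule and C6 and C9 from the other, as the reaction shows: `CC[N+:7](=[CH2:4])[O-:2].C[C:6]([N+](=O)[O-])=[CH2:9]>>CC[N:7]1[CH2:4][CH2:9][C@:6](C)([N+](=O)[O-])[O:2]1`. The step drawn here, read from left to right, is a 1,3-dipolar cycloaddition of a nitrone to an alkene. The nitrone is `CC[N+:7](=[CH2:4])[O-:2]`. Its reacting unit runs from C4 through N7 to O2. C4 is a methylene carbon doubly bonded to N7; N7 carries the positive formal charge and an ethyl group; O2 is singly bonded to N7 and carries the negative formal charge. The alkene is `C[C:6]([N+](=O)[O-])=[CH2:9]`. Its double bond joins C9, a methylene end with two hydrogens, to C6, which holds no hydrogen. C6 bears a methyl group and a nitro group, the latter attached through its nitrogen. The nitro group is drawn alike on both sides of the arrow, with its own pair of formal charges, and stands outside the reacting atoms. The product is `CC[N:7]1[CH2:4][CH2:9][C@:6](C)([N+](=O)[O-])[O:2]1`. Its ring, read round from N7, passes through C4, C9, C6 and O2 and returns to N7. Two bonds form. C4-C9 joins the two methylene carbons, and O2-C6 joins the nitrone oxygen to the carbon that bears the methyl and nitro groups. C4-N7 drops to a single bond, and C9-C6 drops to a single bond. N7-O2 is drawn as a single bond on both sides of the arrow. The formal charges on N7 and O2 are absent from the drawn product, where N7 is a neutral nitrogen bonded to the ethyl group, C4 and O2. C4 and C9 are methylene groups in the product and stand next to each other. C6 is bonded to O2, C9, the methyl carbon and the nitro nitrogen, and is drawn with a defined configuration. At the saddle point the reacting atoms form a ring of five atoms, and the shape of this transition state is endo. Energies are electronic, at B3LYP-D3(BJ)/def2-SVP in the gas phase, counted from the complex of the two partners; how far a bond has come means the share made of its change in Wiberg bond order between the path's two ends. This step's barrier is 9.1 kcal/mol and its reaction energy -23.9 kcal/mol. At the saddle point C4-C9 measures 2.05 Å (bond order 0.47) and O2-C6 measures 2.28 Å (bond order 0.23). There the two forming bonds have come 34% of their way on the mean; in its class, 415 steps computed alike, the median is 39% and eight of ten lie between 30% and 42%: this step lies inside that span. Up to a reaction energy of -20.9 kcal/mol, their median, these steps make up the more downhill half, with saddle points at a median of 37%; the other half at 41%: in this class the bonds have come less far at the saddle points of the more downhill steps; this step is of the more downhill half. Its class beside two others computed alike, in the order of their median reaction energies; each gives that median and the median of how far the bonds have come at the saddle points: 46 steps of the kind a 1,3-dipolar cycloaddition of a nitrile ylide to an alkyne: -91.5 kcal/mol, 16%; this step's own class, 415 steps: -20.9 kcal/mol, 39%; 632 steps of the kind an electrocyclic ring opening of a cyclobutenone to a vinylketene: -1.5 kcal/mol, 59%.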